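`n1n(c(Cl)c(-c2nc([n:9][c:5]3[n:3]([n:4]c(C)c32)-[c:7]2[cH:8]cc(c[c:1]2[Cl:6])S(=O)(O)=O)N)c1C)-c1ccccc1`

A pyrazole ring is fused to a pyrimidine ring, and that pyrimidine carries an amino group and a second pyrazole, which bears a methyl group, a phenyl group and a chlorine. N3 of the fused pyrazole holds a benzene ring through the single bond N3-C7, and this benzene ring carries a chlorine on C1 and a sulfonic acid group opposite C7. You asked how much energy that benzene ring needs to swing about N3-C7? Here is the molecule: `n1n(c(Cl)c(-c2nc([n:9][c:5]3[n:3]([n:4]c(C)c32)-[c:7]2[cH:8]cc(c[c:1]2[Cl:6])S(=O)(O)=O)N)c1C)-c1ccccc1` The benzene ring is the moving part, and N3-C7 is its axle. What happens here is a biaryl-type turn through the plane. Around N3-C7, N4 is bare, C5 belongs to a fused ring, C8 bears a hydrogen and C1 bears a chlorine. The origin of the coordinates and energies is OrbMol v2 (a neural network potential). In the flat form C5 lines up with C8, and N4 with C1. A second flat form, C5 beside C1, was left out.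

The forecaster, given only the drawing and the motion, began with the flanks of the bond and found little bulk there: N4 offered only a lone pair, C5 carried no hydrogen, and its neighbour N9 offered another lone pair. In the flat form it took H8 near N9 as a mild attraction, yet it saw Cl6 pressed against the lone pair of N4 at well below contact distance. It allowed that the pyrazole ring splayed its outer angles and relieved part of that strain, though not all of it. Conjugation, helped a little by the electron-withdrawing sulfonic acid group, favoured some flattening, but it judged this too weak against the chlorine and settled on a clearly twisted minimum. The barrier, it reasoned, was the price of the chlorine meeting the lone pair, partly repaid by regained conjugation and the hydrogen contact and softened by ring angle bending, and it committed to a modest figure.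

The potential was built to copy ωB97M-V with def2-TZVPD. The twist of one ring against the other moves from about 55° through 0° at the saddle point to about 55°. On the twist at the start the forecaster named 50°, which is about 5° too narrow. N3-C7 keeps the value 1.41 Å from start to end, and the angle N4-N3-C7 is 121° at all three points. At the transition state the torsion angle C5-N3-C7-C1 comes to 180°. On the edge where C5 faces C8, the closest contact at the saddle point is N9···H8 at 2.10 Å, and on the edge where N4 faces C1, the closest contact at the transition state is N4···Cl6 at 2.85 Å. The scale is gas-phase electronic energy, from the starting form, except where stated. The answer to your question is a 4.9 kcal/mol barrier in electronic energy. The barrier is that of one starting conformer. Alongside it stands 5.5 kcal/mol as the free energy of activation at 298 K (low modes treated after Grimme). End minus start comes to 0.0 kcal/mol in electronic energy, and the two count as level. In free energy at 298 K, the end minus the start is -0.2 kcal/mol. For the barrier in electronic energy the guess came to 3.5 kcal/mol, 1.4 kcal/mol too low.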